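`C=C/[CH:3]=[CH:9]\[CH:7]=[CH:4]/[CH2:5]c1cccc(C#N)c1`

Let us start with what hangs on the two ends of the chain. C5 carries H5 and an aryl ring with a cyano group in the meta position, and C3, at the other end, carries a vinyl group. Here is the step as we draw it: `C=C/[CH:3]=[CH:9]\[CH:7]=[CH:4]/[CH2:5]c1cccc(C#N)c1>>C=C[CH2:3]/[CH:9]=[CH:7]\[CH:4]=[CH:5]\c1cccc(C#N)c1`. The step drawn here, read from left to right, is a [1,5]-sigmatropic hydrogen shift. Now we walk along the chain. H5-C3 forms and H5-C5 breaks in the same step. C5-C4 rises to a double bond, C7-C9 rises to a double bond, C4-C7 drops to a single bond and C9-C3 drops to a single bond. The aryl ring ends up attached to a double bond, and the vinyl group ends up on a saturated carbon.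

How high should the climb be from these structures? The forecaster pictured the hydrogen stretching into a bridging position with the chain pinching into a ring, and it judged that demanding. One would expect the benzylic position at C5 to weaken the bond to H5. The forecaster expected the aryl ring to stabilize the delocalized transition state, and it concluded that the barrier should sit somewhat below that of an unsubstituted pentadiene.

And the energy of the two ends? The forecaster reasoned that the reactant had a conjugated triene beside an isolated aryl ring, and that the product had a diene conjugated to the ring beside an isolated vinyl group. The forecaster thought that aryl conjugation with the new double bond would roughly compensate for the lost vinyl conjugation. It expected a trans-disubstituted alkene in place of a terminal one to help as well (a mistaken premise, since the terminal alkene survives and an internal cis one is replaced), and it concluded that the step should run downhill.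

Now the board needs numbers. What follows is electronic energy at ωB97M-V/def2-TZVP on geometries from B3LYP-D3(BJ)/def2-SVP in the gas phase wherever nothing else is named, with each barrier counted from the reactant at its lowest located minimum. For this saddle point the calculation finds a 39.1 kcal/mol barrier in electronic energy above the reactant at its lowest located minimum at ωB97M-V/def2-TZVP//B3LYP-D3(BJ)/def2-SVP in the gas phase. The blind forecast of 30.0 kcal/mol for the barrier in electronic energy above the reactant at its lowest located minimum at ωB97M-V/def2-TZVP//B3LYP-D3(BJ)/def2-SVP in the gas phase lies 9.1 kcal/mol under the calculated value.

Next we hold the geometries and vary the level. On the geometries optimised at B3LYP-D3(BJ)/def2-SVP, the saddle point's and those of the minima on both sides, the barrier in electronic energy above the reactant at its lowest located minimum in the gas phase comes to 36.0 kcal/mol at B3LYP-D3(BJ)/def2-SVP, 39.4 kcal/mol at M06-2X/def2-TZVP, 37.5 kcal/mol at ωB97X-D/def2-SVP and 39.1 kcal/mol at ωB97M-V/def2-TZVP. We take the shifts one at a time. In electronic energy in the gas phase, the change from B3LYP-D3(BJ)/def2-SVP to M06-2X/def2-TZVP//B3LYP-D3(BJ)/def2-SVP raises the barrier, counted from the reactant at its lowest located minimum, by 3.3 kcal/mol. In electronic energy in the gas phase, the change from B3LYP-D3(BJ)/def2-SVP to ωB97X-D/def2-SVP//B3LYP-D3(BJ)/def2-SVP raises the barrier, counted from the reactant at its lowest located minimum, by 1.5 kcal/mol.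

We turn to where the step leads. The path ends with a reaction energy of -3.0 kcal/mol in electronic energy between the minima at the two ends of the path at ωB97M-V/def2-TZVP//B3LYP-D3(BJ)/def2-SVP in the gas phase. We also find a reaction energy of -3.3 kcal/mol in electronic energy between the minima at the two ends of the path at B3LYP-D3(BJ)/def2-SVP in the gas phase. Last comes a reaction energy of 0.9 kcal/mol in electronic energy between the separate, relaxed molecules of the two sides at ωB97M-V/def2-TZVP//B3LYP-D3(BJ)/def2-SVP in the gas phase. The blind forecast of -3.0 kcal/mol for the reaction energy in electronic energy between the separate, relaxed molecules of the two sides at ωB97M-V/def2-TZVP//B3LYP-D3(BJ)/def2-SVP in the gas phase lies 3.9 kcal/mol under the calculated value.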